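Start with the groups on the reacting atoms in `COC(=O)[N-:1]/[N+:7](C)=[N:6]/C.N#C[C:3](C#N)=[CH2:4]>>COC(=O)[N:1]1[N:7](C)[N:6](C)[CH2:4][C:3]1(C#N)C#N`. N1 carries a methoxycarbonyl group, the ester group of this molecule. N7 and N6 each carry a methyl group. On the other partner, C3 carries two cyano groups, and C4 is a methylene end with two hydrogens.

As drawn, from left to right, this step is a 1,3-dipolar cycloaddition of an azimine to an alkene.

What are the two molecules on the left? The azimine is an open chain of three nitrogens, running N1, N7, N6. N1 bears the formal negative charge and N7 the formal positive charge, and N7 is joined to N6 by a double bond. The alkene has its double bond between C3 and C4, with the two cyano groups at one end of that bond and the two hydrogens at the other.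

What stands on the right? There is one molecule, a neutral, saturated ring of five atoms with no formal charges. Its ring atoms are three adjacent nitrogens and two adjacent carbons.

Which bonds are new? Two bonds form: N6-C4 and N1-C3. The carbon with the two cyano groups is bonded to the nitrogen with the ester group, and the methylene carbon is bonded to a nitrogen with a methyl group.

Which bonds are gone? The two double bonds of the left side are lost as double bonds. N6-N7 drops to a single bond, and C4-C3 drops to a single bond.

Electronic energies in the gas phase are used throughout; each reaction energy is taken between the separate, relaxed molecules of the two sides; the two levels differ in how the energy is computed, not in the structures: the geometries are those of B3LYP-D3(BJ)/def2-SVP.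

This step's reaction energy reads -38.3 kcal/mol at B3LYP-D3(BJ)/def2-SVP and -28.7 kcal/mol at B3LYP-D3(BJ)/def2-TZVP: a shift of +9.6 kcal/mol.

Within the class, over 232 counted steps, the median shift is +10.0 kcal/mol, with eight of ten between +8.5 kcal/mol and +11.5 kcal/mol; this step is among those counted and lies inside that span.

Given a further step of the class, its reaction energy at B3LYP-D3(BJ)/def2-SVP plus 10.0 kcal/mol stands for the one at B3LYP-D3(BJ)/def2-TZVP, usually to within 1.5 kcal/mol, that span's farthest reach from its median; the margin is on the shift between the two levels alone, not on how accurate either level is.

On this step: -38.3 kcal/mol plus 10.0 kcal/mol gives -28.3 kcal/mol, where B3LYP-D3(BJ)/def2-TZVP gives -28.7 kcal/mol, a gap of 0.4 kcal/mol, inside the margin.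

How often such an estimate holds was counted on some computed cases of the class; for further cases it may hold less often.

With the geometries unchanged, a better level, ωB97M-V/def2-TZVP, gives this step a reaction energy of -41.2 kcal/mol.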